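Study notes on one vinyl transfer between two carbons. Start at the reactant end of the path, with `C=[CH:8][CH:4](N)[NH:7]/[N:9]=[CH:2]/C`. Walk along the chain from the left. The terminal methylene is double-bonded to C8, and C8 is singly bonded to C4. C4 carries an amino group, a hydrogen and N7. N7 carries a hydrogen and is singly bonded to N9. N9 is double-bonded to C2, and C2 carries a hydrogen and a methyl group. This structure has no formal charges and no ring.

Now the other side, `C=[CH:8][C@H:2](C)/[N:9]=[NH+:7]/[CH-:4]N`. The vinyl group, C8 and its methylene, is bonded to C2 here. C2 is a stereocentre in this drawing, with C8, a methyl group, a hydrogen and N9 around it. C4 has kept its amino group and its hydrogen, and it carries a formal negative charge. N7 has kept its hydrogen and carries a formal positive charge.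

Reading the two drawings against each other: C2-C8 forms and C4-C8 breaks, so the vinyl group passes from C4 to C2, with N7 and N9 lying between those two carbons in the chain. C2-N9 drops to a single bond, and N7-N9 rises to a double bond. Both the forming bond and the breaking bond end on C8, which makes C8 the atom to watch.

Conventions for these notes: what follows is electronic energy at B3LYP-D3(BJ)/def2-SVP in the gas phase wherever nothing else is named, with each barrier counted from the minimum at the reactant end of the path. Also, by bond order is meant the Wiberg bond order in the IAO basis.

Take C2-C8 and C4-C8 now. In the calculation, 50% into the stretch of the path in which the bonds change, the electronic energy at B3LYP-D3(BJ)/def2-SVP in the gas phase stands at 66.5 kcal/mol above the minimum at the reactant end of the path; C2-C8 is 1.96 Å long (bond order 0.44), C4-C8 is 1.99 Å long (0.57).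

Where on the stretch does the transition state lie? The transition state comes at 62% of the stretch of the path in which the bonds change. And how high is the saddle point that C8 has to pass? The climb comes out as a 69.2 kcal/mol barrier in electronic energy above the minimum at the reactant end of the path at B3LYP-D3(BJ)/def2-SVP in the gas phase. Beside it stands a 72.9 kcal/mol barrier in electronic energy above the minimum at the reactant end of the path at ωB97M-V/def2-TZVP//B3LYP-D3(BJ)/def2-SVP in the gas phase. Is that transition state early or late? Judged by how far the bond changes have come, the transition state is late, and along the path the bonds change in one stage.

Now C2-C8 and C4-C8 once more. 77% into the stretch of the path in which the bonds change, the electronic energy at B3LYP-D3(BJ)/def2-SVP in the gas phase stands at 65.6 kcal/mol above the minimum at the reactant end of the path; C2-C8 is 1.75 Å long (bond order 0.78), C4-C8 is 2.23 Å long (0.21). Note that the point at 77% of that stretch is not the path's end: its energy stands 42.9 kcal/mol above the minimum at the product end of the path. The calculation gives a reaction energy of 22.7 kcal/mol in electronic energy between the minima at the two ends of the path at B3LYP-D3(BJ)/def2-SVP in the gas phase.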